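On the six-membered ring of `O=c1o[cH:6][cH:4][cH:3][c:1]1F`, the fluoro group sits directly on the reacting atom C1, whose two ring neighbours are the carbonyl carbon and C3, the latter bearing one hydrogen. The second reacting atom of the ring, C6, bears one hydrogen and is bonded to the ring oxygen. The alkyne `Br[C:9]#[CH:8]` brings a hydrogen on C8 and a bromine on C9. The step as drawn is `O=c1o[cH:6][cH:4][cH:3][c:1]1F.Br[C:9]#[CH:8]>>O=C1O[C@@H:6]2[CH:4]=[CH:3][C@@:1]1(F)[CH:8]=[C:9]2Br`. Two bonds form, C1-C8 and C6-C9, and no bond breaks. The hydrogen-bearing alkyne carbon meets the carbon with the varied group, and the bromine-bearing alkyne carbon meets the carbon next to the ring oxygen. Three bridges of two atoms each then join C1 and C6 in the product: C3 and C4, C8 and C9, and the carbonyl carbon with the ring oxygen. Within the ring, C3-C4 rises to a double bond, C1-C3 drops to a single bond, and C4-C6 drops to a single bond; C8-C9, a triple bond in the alkyne, is drawn as a double bond in the product.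

The four members differ at one place only. The trimethylsilyl member starts from `C[Si](C)(C)[c:1]1[cH:3][cH:4][cH:6]oc1=O`, the chloro member from `O=c1o[cH:6][cH:4][cH:3][c:1]1Cl` and the trifluoromethyl member from `O=c1o[cH:6][cH:4][cH:3][c:1]1C(F)(F)F`, each with the same alkyne. In all of them the varied group stands on C1, a reacting atom, three bonds from C6 along either way round the ring. The atom that joins the group to C1 sorts them: a halogen in the fluoro and chloro members, silicon in the trimethylsilyl member, and a carbon carrying three fluorines in the trifluoromethyl member. Two questions are open. How high is the barrier for each group on C1? Which other quantity changes along with it from member to member: the energy of the whole step, the progress of a new bond, or a distance at the transition state?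

Energies now enter the argument, and energies are given in electronic energy at ωB97M-V/def2-TZVP//B3LYP-D3(BJ)/def2-SVP in the gas phase, unless something else is named, and a barrier is counted from the separated molecules. Taking the fluoro and trimethylsilyl members as one pair, the barrier in electronic energy above the separated molecules at ωB97M-V/def2-TZVP//B3LYP-D3(BJ)/def2-SVP in the gas phase for the trimethylsilyl member, 23.3 kcal/mol, is higher than that for the fluoro member, 21.0 kcal/mol. For the remaining pair, the barrier in electronic energy above the separated molecules at ωB97M-V/def2-TZVP//B3LYP-D3(BJ)/def2-SVP in the gas phase for the chloro member, 21.7 kcal/mol, and that for the trifluoromethyl member, 22.5 kcal/mol, are about the same. The calculation places both pairs within a range of 2.3 kcal/mol between the lowest and the highest value of the barrier in electronic energy above the separated molecules at ωB97M-V/def2-TZVP//B3LYP-D3(BJ)/def2-SVP in the gas phase in the series.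

Attention turns to the whole step, from the two reactants to the bridged product: in rising order of the reaction energy in electronic energy between the separate, relaxed molecules of the two sides at ωB97M-V/def2-TZVP//B3LYP-D3(BJ)/def2-SVP in the gas phase: the fluoro member, -45.4 kcal/mol, and the trifluoromethyl member, -45.0 kcal/mol, about the same; the chloro member, -43.6 kcal/mol; the trimethylsilyl member, -42.0 kcal/mol.

From the ends of the path the question moves to the saddle point. How far have C1-C8 and C6-C9 come there? Bond orders are Wiberg bond orders in the IAO basis, at B3LYP-D3(BJ)/def2-SVP, and the transition state is early in all four members. In the fluoro member, C1-C8 has made 29% of its change in bond order at the transition state of the fluoro member, and C6-C9 has made 32% of its change in bond order. C6-C9 and C1-C8 are about equally far along at the transition state of the fluoro member. In the optimised structure of this member, C1-C8 at the transition state of the fluoro member, 2.27 Å, is longer than C6-C9, 2.23 Å. The trifluoromethyl member carries a carbon on C1, and there C1-C8 has made 30% of its change in bond order at the transition state of the trifluoromethyl member, while C6-C9 has made 34% of its change in bond order. At the transition state of the trifluoromethyl member, C6-C9 and C1-C8 are about equally far along. Its optimised structure has these two bonds at the following distances: C1-C8 at the transition state of the trifluoromethyl member, 2.31 Å, is longer than C6-C9, 2.19 Å.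

The bond that closes at C6, three bonds from the varied group, is the next to compare across all members: in rising order of the length of C6-C9 at the transition state: the chloro member, 2.18 Å, and the trimethylsilyl member, 2.18 Å, and the trifluoromethyl member, 2.19 Å, about the same; the fluoro member, 2.23 Å. The bond at C1 itself, the carbon that carries the varied group, is the other: in rising order of the length of C1-C8 at the transition state: the fluoro member, 2.27 Å; the chloro member, 2.31 Å, and the trifluoromethyl member, 2.31 Å, about the same; the trimethylsilyl member, 2.35 Å. Does the barrier go along with the C1-C8 distance at the transition state? Among the four members, in every pair that differs in both, the lower barrier in electronic energy above the separated molecules at ωB97M-V/def2-TZVP//B3LYP-D3(BJ)/def2-SVP in the gas phase goes with the shorter C1-C8 distance at the transition state.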